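Let us look at the molecule together, starting with what is drawn. The reactant is `C[C:3]1=[CH:4][CH:5]=[C:7]([NH2:6])[CH2:2]O1`, a six-membered ring that holds one oxygen atom. You see a methyl group on C3, and C3 is bonded to the ring oxygen. An amino group, N6, sits on C7. The methylene carbon C2 stands between C7 and the ring oxygen. Going round the carbon side you pass two double bonds, C3-C4 and C5-C7, with the single bond C4-C5 between them.

Now the product, `C[C:3]1(/[CH:4]=[CH:5]\[C-:7]=[NH2+:6])O[CH2:2]1`. What has happened to the ring? C2 is still bonded to the oxygen atom, and the oxygen atom is still bonded to C3. The bond C2-C3 forms, so a three-membered ring of C2, C3 and oxygen closes. The bond C2-C7 breaks, so the six-membered ring opens. C3 keeps its methyl group and now carries a side chain that runs through C4 and C5 to C7. In the drawing C7 bears a negative formal charge and N6 a positive one. The bonds C3-C4 and C5-C7 drop to single bonds, and C4-C5 and C7-N6 rise to double bonds. The reacting atoms C2, C3, C4, C5 and C7 make up a ring of five atoms in the transition state.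

That leaves you with questions. Where on the path does the transition state lie? How high is the barrier? How far has each of the two bonds at C2 come at a given point?

Two conventions are needed for what comes next. For the bonds, the charges are IAO charges and the bond orders are of Wiberg's kind, in the IAO basis. For the energies, what follows is electronic energy at B3LYP-D3(BJ)/def2-SVP in the gas phase wherever nothing else is named, with each barrier counted from the minimum at the reactant end of the path.

Walk the path from the reactant end and keep your eye on C2 and its two carbon partners. The calculation finds that at 27% of the stretch of the path in which the bonds change the electronic energy at B3LYP-D3(BJ)/def2-SVP in the gas phase is 55.4 kcal/mol above the minimum at the reactant end of the path, with C2-C3 at 2.12 Å (bond order 0.06), C2-C7 at 1.97 Å (0.78).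

Where is the top? The calculation finds that the transition state lies at 72% of the stretch of the path in which the bonds change. By its own measure, judged by how far the bond changes have come, the transition state is late. How high is it? The calculation gives a barrier of 94.1 kcal/mol in electronic energy above the minimum at the reactant end of the path at B3LYP-D3(BJ)/def2-SVP in the gas phase. With the second functional on the same geometry it gives a barrier of 94.6 kcal/mol in electronic energy above the minimum at the reactant end of the path at ωB97M-V/def2-TZVP//B3LYP-D3(BJ)/def2-SVP in the gas phase.

Does each bond at C2 have a midpoint you can name? For the closing bond, C2-C3 reaches half of its change at 66% of the stretch of the path in which the bonds change. For the opening bond, C2-C7 reaches half of its change at 58% of that stretch. As for the shape of the whole profile, the path has a single stage.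

Now go past the top toward the product end and look at C2 once again, at its distance to C3 and its distance to C7. There the calculation finds that at 96% of the stretch of the path in which the bonds change the electronic energy at B3LYP-D3(BJ)/def2-SVP in the gas phase is 84.2 kcal/mol above the minimum at the reactant end of the path, with C2-C3 at 1.57 Å (bond order 0.89), C2-C7 at 2.45 Å (0.09).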